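Bonds to make and break in `c1cc(C2CCCC2)[c:5]([N:1]=[N+:9]=[N-:3])[n:2]c1>>c1cc(C2CCCC2)[c:5]2[n:1][n:9][n:3][n:2]2c1`: N2-N3 has to form, and that is the one new connection. C5-N1 gains double-bond character. N9-N3 changes its bond order too. No connection between two atoms is cut and nothing leaves: all three nitrogens of the azide stay on the molecule, so this is an isomerisation, one molecule in and one molecule out.

Left side. C5 is a carbon of the six-membered ring, bonded to the ring nitrogen N2 on one side and to the ring carbon carrying the cyclopentyl group on the other. The azide hangs on C5 through N1, then runs on through N9 to N3, the free end. As drawn, N9 carries the formal plus charge and N3 the formal minus charge. N3 has one neighbour, N9. N2 has two neighbours, both in the six-membered ring, and no hydrogen.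

Now walk the path between the two ends: N3, N9, N1, C5, N2. That is five atoms, so linking N3 to N2 makes a five-membered ring, four nitrogens and one carbon. It shares C5 and N2 with the six-membered ring, so the right side is a fused bicycle with a tetrazole ring. No formal charges are drawn there, and N2 has three neighbours. The cyclopentyl group stands on the bond list nowhere: it stays on its carbon on both sides.

So the whole question is one ring closure. How high is its saddle point, and how far does that height differ from one setting to the next?

No structure was relaxed in a solvent: each number there rests on single points at the gas-phase geometries and is set against the gas phase; energies are electronic, at B3LYP-D3(BJ)/def2-SVP, the barrier counted from the minimum at the reactant end of the path; 0.5 kcal/mol or less counts as about the same. In the calculation, closing N3 onto N2 takes a barrier of 19.3 kcal/mol in the gas phase. In acetonitrile the conductor-like model lowers the barrier by 1.0 kcal/mol and SMD lowers it by 1.6 kcal/mol. The reactant end of the path is still the azide on C5, and the far end is the fused ring. In toluene the conductor-like model lowers the barrier by 0.5 kcal/mol and SMD lowers it by 1.1 kcal/mol: the first counts as about the same as in the gas phase. In the conductor-like model the barrier comes out about the same in acetonitrile and in toluene: 0.5 kcal/mol apart. Charges are IAO charges. The labelled atoms are C5 and N2 of the six-membered ring and N1, N9 and N3 of the azide chain; at them N2-N3 forms, C5-N1 gains double-bond character and N9-N3 changes its bond order. Signs aside, the labelled atoms bear 0.36 e less charge at the transition state than at the reactant end of the path. Take 100 steps computed alike whose labelled atoms bear over 0.10 e less charge, signs aside, at the transition state: acetonitrile in the conductor-like model lowers the barrier in 31 of them, leaves it about the same in 35 and raises it in 34; this step is among the 31 with the lower barrier; in SMD acetonitrile lowers this step's barrier.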